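`CC(C)[C:7](=[O:8])[SiH3:2]`

Let us put the molecule on the board and read what is drawn. C7 is the carbonyl carbon: it carries an isopropyl group, a silyl group with its silicon labelled Si2, and a double bond to O8. O8 has no other partner on the left, and Si2 carries three hydrogens besides C7. Here is the step as drawn: `CC(C)[C:7](=[O:8])[SiH3:2]>>CC(C)[C:7][O:8][SiH3:2]`. As drawn, from left to right, this step is a 1,2-shift of silicon from carbon to oxygen in an acylsilane. Now we compare the two sides. On the right Si2 sits on O8, and C7 keeps only the isopropyl group and O8. So Si2-O8 forms and Si2-C7 breaks. C7-O8 drops to a single bond.

What would someone holding only these drawings say? The forecaster pictured a bridged arrangement with Si2 bound to C7 and O8 at once. The forecaster reasoned that silicon would be drawn to oxygen, so that Si2-O8 should form ahead of the breaking of Si2-C7. It reasoned that the whole motion would be one concerted event with one transition state. The forecaster judged the right-hand species much less stable than the left-hand one, so the step should be strongly uphill. It inferred that the transition state should therefore lie late. The forecaster argued that easy silyl migration and some help from the isopropyl group on C7 would keep the barrier from being extreme.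

Now we walk along the path. Unless something else is named, an energy here is an electronic energy at B3LYP-D3(BJ)/def2-SVP in the gas phase, and a barrier is counted from the minimum at the reactant end of the path. Bond orders are Wiberg bond orders in the IAO basis. We keep our eyes on Si2 and its distances to O8 and C7. 2% into the stretch of the path in which the bonds change, the electronic energy at B3LYP-D3(BJ)/def2-SVP in the gas phase stands at 28.8 kcal/mol above the minimum at the reactant end of the path; Si2-O8 is 2.14 Å long (bond order 0.13), Si2-C7 is 1.91 Å long (0.84).

Where does the transition state lie? The transition state comes at 51% of the stretch of the path in which the bonds change. The blind forecast that the transition state would be late holds: judged by how far the bond changes have come at the transition state, 63% on average (under 40% early, over 60% late), the transition state is late; the per cent of the stretch says where it lies on the way, which is another measure.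

Si2 is again the atom to watch, with O8 and C7. 50% into the stretch of the path in which the bonds change, the electronic energy at B3LYP-D3(BJ)/def2-SVP in the gas phase stands at 37.4 kcal/mol above the minimum at the reactant end of the path; Si2-O8 is 1.81 Å long (bond order 0.48), Si2-C7 is 2.09 Å long (0.45). The calculation then gives a reaction energy of 35.5 kcal/mol in electronic energy between the minima at the two ends of the path at B3LYP-D3(BJ)/def2-SVP in the gas phase.

How high is the climb from the reactant end? One figure is a barrier in electronic energy above the minimum at the reactant end of the path at ωB97M-V/def2-TZVP//B3LYP-D3(BJ)/def2-SVP in the gas phase that comes to 30.2 kcal/mol. Beside it stands a barrier in electronic energy above the minimum at the reactant end of the path at B3LYP-D3(BJ)/def2-SVP in the gas phase that comes to 37.4 kcal/mol. The blind forecast of 32.0 kcal/mol for the barrier in electronic energy above the minimum at the reactant end of the path at B3LYP-D3(BJ)/def2-SVP in the gas phase came out 5.4 kcal/mol too low.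

Do Si2-O8 and Si2-C7 change together or one after the other? Si2-O8 is half changed at 34% of the stretch of the path in which the bonds change, and Si2-C7 is half changed at 45% of that stretch. The blind forecast that Si2-O8 would change before Si2-C7 along the path has the numbers leaning in its favour: they put Si2-O8 ahead, though not by enough on every measure for a firm call.

Then the shape of the path: the forecast that the path would run in one stage holds: the path has a single stage.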